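Let us begin at the reactant end of the path and draw what stands on the board: `C1CC1[NH2+:6][BH3-:3].C1CC1[N:1]=[CH2:2]>>C1CC1[NH:6][BH2:3].C1CC1[NH:1][CH3:2]`. As drawn, from left to right, this step is a transfer of two hydrogens from an amine borane to an imine. On the left we have `[BH3-:3][NH2+:6]C1CC1`. Its nitrogen, N6, carries a three-membered carbon ring, a boron atom and two hydrogens, and it bears the formal positive charge. Its boron, B3, carries three hydrogens and bears the formal negative charge. On the right we have `[CH2:2]=[N:1]C1CC1`, where the same kind of ring stands on N1 and a double bond joins N1 to the methylene end, C2. Of the two hydrogens on N6 we label one H6, and of the three on B3 we label one H3. Those are the two atoms we follow.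

Now we read across the arrow. H6 moves from N6 to N1, so H6-N6 breaks and H6-N1 forms. H3 moves from B3 to C2, so B3-H3 breaks and H3-C2 forms. Two bonds break and two form. C2-N1 drops to a single bond. On the far side of the arrow we find `[BH2:3][NH:6]C1CC1`, with both formal charges gone, and `[CH3:2][NH:1]C1CC1`, where C2 is a methyl carbon and N1 carries the former H6. Both partners keep their rings.

We fix our terms here. The setting, unless another is named: electronic energy, B3LYP-D3(BJ)/def2-SVP, the gas phase, with a barrier measured from the complex of the two partners. The bond orders are of Wiberg's kind, in the IAO basis.

We begin with H6 and H3 and the bonds that touch them. 2% into the stretch of the path in which the bonds change, the electronic energy at B3LYP-D3(BJ)/def2-SVP in the gas phase stands at 10.8 kcal/mol above the complex of the two partners; H6-N1 is 1.69 Å long (bond order 0.12), H3-C2 is 2.02 Å long (0.07), H6-N6 is 1.05 Å long (0.77), B3-H3 is 1.23 Å long (0.90).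

Where does the transition state lie? The transition state is reached at 41% of the stretch of the path in which the bonds change. How high does it stand? The calculation finds a barrier of 19.4 kcal/mol at B3LYP-D3(BJ)/def2-SVP in the gas phase, in electronic energy, above the complex of the two partners. Beside that barrier we set a barrier of 24.2 kcal/mol at ωB97M-V/def2-TZVP//B3LYP-D3(BJ)/def2-SVP in the gas phase, in electronic energy, above the complex of the two partners. How far have the bonds come at that saddle point? Early or late is judged here by the bond orders: on average the four forming and breaking bonds have come 39% of their way at the transition state (early under 40%, late over 60%), which makes it early; the place on the way, in per cent of the stretch, is a second measure. And how do the pairs around H6 and H3 compare there? At the transition state, H6-N6 and H6-N1 are about equally far along, and B3-H3 and H3-C2 are about equally far along at the transition state.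

The path has a single stage. Do H6-N1 and H3-C2 change together or one after the other? Along the path H6-N1 and H3-C2 change together. H6-N1 reaches half of its change at 45% of the stretch of the path in which the bonds change, and H3-C2 reaches half of its change at 46% of that stretch. And the breaking bonds, H6-N6 and B3-H3? H6-N6 reaches half of its change at 45% of that stretch, and B3-H3 reaches half of its change at 45% of that stretch.

We go on along the path and look again at H6-N1 and H3-C2, beside H6-N6 and B3-H3. 51% into the stretch of the path in which the bonds change, the electronic energy at B3LYP-D3(BJ)/def2-SVP in the gas phase stands at 13.1 kcal/mol above the complex of the two partners; H6-N1 is 1.12 Å long (bond order 0.65), H3-C2 is 1.34 Å long (0.58), H6-N6 is 1.46 Å long (0.25), B3-H3 is 1.48 Å long (0.37). From the point at 51% of that stretch the energy has 35.7 kcal/mol yet to fall to the minimum at the product end of the path. The calculation gives a -22.6 kcal/mol reaction energy at B3LYP-D3(BJ)/def2-SVP in the gas phase, in electronic energy, between the minima at the two ends of the path.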